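`[NH:3]([C:6]([CH:5]([CH2:4]C)CC)=[O:7])[c:1]1c(F)cc(cc1)C(=O)NC1(CCCCC1)C(=O)NCC#N`

Around the carbonyl carbon C6 sit O7, double-bonded to it, the branched carbon C5 with its ethyl arms, and N3, which carries H3 and an aryl ring through C1. That ring bears fluorine on the carbon beside C1 and, opposite C1, a carbonyl group leading on to a cyclohexane ring. The molecule is this: `[NH:3]([C:6]([CH:5]([CH2:4]C)CC)=[O:7])[c:1]1c(F)cc(cc1)C(=O)NC1(CCCCC1)C(=O)NCC#N`. The moving part, read off the drawing, is the bond C6-N3. What happens here is a turn around the carbon-nitrogen bond in an N-aryl amide. The side of O7 is held by C1 in the form it leaves and by H3 in the form it reaches. A neural network potential named OrbMol v2 gave both geometries and energies.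

The forecaster had the drawing, the type of step and a note on the start, and no number. It placed the aryl ring on the side of O7 at the start, lying in the amide plane, with the fluorine beside H3, a weak contact from the opposite ring carbon-hydrogen to O7, and the branched acyl group pointing away. At the end it saw the ring facing C5 and its ethyl arms, forced out of the amide plane, with conjugation and both contacts lost and the dipoles worse, and it judged this end to lie further above the start than in a simple secondary amide. At the transition state it took the amide resonance to be broken, but reasoned that the freed nitrogen lone pair could spread into the electron-poor ring, which would stabilise the top. The crowded acyl group, it added, also destabilised the start a little, and together these effects put the barrier beneath that of a simple secondary amide. The axis, it thought, would stretch as its double-bond character was lost.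

How steep is the way up? Barriers start from the first minimum, in gas-phase electronic energy. The computation gives a climb of 14.0 kcal/mol to the saddle point. The barrier comes from one initial conformer. For the barrier the forecast stood at 15.5 kcal/mol, 1.5 kcal/mol too high. The step ends 4.0 kcal/mol above its start, leaving a return barrier of 10.0 kcal/mol. The guess of 5.5 kcal/mol for the end minus the start lay 1.5 kcal/mol too high. OrbMol v2 imitates ωB97M-V/def2-TZVPD.

What does the axis do? C6-N3 is 1.38 Å in the form it leaves, 1.46 Å in the transition state and 1.38 Å in the form it reaches. For the axis at the transition state the forecast came to 1.43 Å, 0.03 Å too short. C6-O7 passes from 1.21 Å in the form it leaves to 1.20 Å at the saddle point and to 1.22 Å in the form it reaches. C6-C5 measures 1.51 Å at the transition state, against 1.52 Å in the form it leaves and 1.52 Å in the form it reaches. The sum of the three bond angles at N3 reads about 340° at the saddle point, against 358° in the form it leaves and 359° in the form it reaches. The torsion angle O7-C6-N3-H3 runs from about 165° in the form it leaves to 57° in the transition state and to about -5° in the form it reaches. At the saddle point the torsion angle O7-C6-N3-C1 comes to -73°; it is about 0° in the form it leaves and about -170° in the form it reaches. At the transition state both groups on N3 lean toward O7, one on each face of the carbonyl plane. C5-C6 turns as well on the way: the torsion angle C4-C5-C6-O7 runs from about -50° through 5° at the saddle to about 105°. N3-C1 turns as well on the way. Only one of the two paths over the top was followed.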